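`COC(OC)[C:6]#[N+:8][S-:7].C[C:4]#[C:2]C(F)F`

Reading this as someone who makes such rings, I look at what hangs on each reacting atom. C6 carries a carbon with two methoxy groups and one hydrogen on it. C6 is tied by a triple bond to N8, and N8 is tied to S7. N8 has the formal plus charge and S7 the formal minus charge, so C6 and S7 are the two ends of a chain of three atoms. On the other partner, C2 and C4 are the two carbons of a triple bond. C2 carries a difluoromethyl group and C4 carries a methyl group, so the two ends of that triple bond differ. The oxygens of the methoxy groups and the fluorines sit one atom away from the carbons next to them in the drawing, on side groups that stay out of the new ring.

The reaction as drawn is `COC(OC)[C:6]#[N+:8][S-:7].C[C:4]#[C:2]C(F)F>>COC(OC)[c:6]1[n:8][s:7][c:4](C)[c:2]1C(F)F`.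

As drawn, from left to right, this step is a 1,3-dipolar cycloaddition of a nitrile sulfide to an alkyne.

Two bonds form, C6-C2 and S7-C4. The drawing joins C6 to the carbon with the difluoromethyl group and S7 to the carbon with the methyl group, which is one of two ways to join these partners. Going round the new ring, the atoms run C6, N8, S7, C4, C2. The product as drawn is a ring of five atoms with three groups on its carbons. Every atom of both partners stays in the product. C6-N8 and C2-C4 are drawn as triple bonds on the left and as ring bonds on the right.

To keep the numbers straight, unless something else is named, an energy here is an electronic energy at B3LYP-D3(BJ)/def2-SVP in the gas phase and a barrier is counted from the complex of the two partners. One more convention: bond orders are Wiberg bond orders in the IAO basis.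

Where on the path does the transition state lie? The transition state lies at 23% of the stretch of the path in which the bonds change. Look there at C6-C2 and S7-C4: the point at 23% of the stretch of the path in which the bonds change has an electronic energy at B3LYP-D3(BJ)/def2-SVP in the gas phase of 12.1 kcal/mol above the complex of the two partners, with 2.34 Å for C6-C2 (bond order 0.22), 2.79 Å for S7-C4 (0.21).

How high is that climb? The calculation gives a barrier that comes to 12.1 kcal/mol above the complex of the two partners, in electronic energy at B3LYP-D3(BJ)/def2-SVP in the gas phase. Alongside it stands a barrier that comes to 14.6 kcal/mol above the complex of the two partners, in electronic energy at ωB97M-V/def2-TZVP//B3LYP-D3(BJ)/def2-SVP in the gas phase.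

Does the transition state sit early or late? At the transition state the two forming bonds stand, on average, at 17% of their change in bond order; under 40% counts as early and over 60% as late, so it is early; the per cent of the stretch measures something else, the place on the way. Along the path the bonds change in one stage.

Then look again at C6-C2 and S7-C4: the point at 50% of the stretch of the path in which the bonds change has an electronic energy at B3LYP-D3(BJ)/def2-SVP in the gas phase of 1.5 kcal/mol below the complex of the two partners, with 1.90 Å for C6-C2 (bond order 0.69), 2.50 Å for S7-C4 (0.59).

The point at 50% of that stretch is not the path's end: its energy stands 74.2 kcal/mol above the minimum at the product end of the path. The step has a -75.7 kcal/mol reaction energy between the minima at the two ends of the path, in electronic energy at B3LYP-D3(BJ)/def2-SVP in the gas phase. This step's reaction energy is better taken from ωB97M-V/def2-TZVP, which on the same geometries gives -83.5 kcal/mol.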